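On seeing `O=c1o[cH:6][cH:5][cH:1][cH:2]1.CS[C:4](C)=[CH2:7]>>CS[C@@:4]1(C)[C@H:6]2OC(=O)[C@H:2]([CH:1]=[CH:5]2)[CH2:7]1` the forecaster thought first of the ring as the four-carbon part, with C2 beside the lactone carbonyl and C6 beside the ring oxygen as its ends. The step drawn here, read from left to right, is a Diels-Alder reaction of a 2-pyrone with an alkene. Partner A is `O=c1[cH:2][cH:1][cH:5][cH:6]o1`, which bears C1, C2, C5 and C6, and partner B is `[CH2:7]=[C:4](C)SC`, which bears C4 and C7.

The forecaster reasoned that the lactone carbonyl would drain electron density from the ring and that the sulfur lone pair would push density onto C7. It mistook C2 for the electron-poor end of the diene, which in this pyrone is C6, and reasoned that C7 would be the nucleophilic end of partner B and would attack C2. The forecaster expected that bond to be the most advanced at the transition state. The bond to C4 was expected to trail, since a fully substituted carbon would be hard to approach. It reasoned that sulfur would carry the positive character developing on C4, so that a long partial bond would be tolerated. The forecaster judged the transition state central, with one bond well developed and the other barely begun. The forecaster reasoned that the barrier would be set by the lost stabilisation of the ring and by the lost translational and rotational freedom of two separate molecules. It expected sulfur to ease that barrier and the disubstituted carbon to add to it.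

What has to be known to test all this? The first thing to ask for is the length of the bond at C2. The optimised saddle point has C2-C7 measuring 2.15 Å at the transition state. The forecast of 2.15 Å for C2-C7 was exactly right, which counts as a hit. The other new bond needs the same question. Its computed value is C6-C4 measuring 2.21 Å. The forecast of 2.55 Å for C6-C4 was 0.34 Å too long.

A length needs a yardstick, and the finished bonds supply one. The product has C2-C7 measuring 1.56 Å at the product end of the path and C6-C4 measuring 1.56 Å.

How far have the bonds come, then, when counted by electrons shared and distance set aside? By bond order is meant the Wiberg bond order in the IAO basis, by charge the IAO charge, at B3LYP-D3(BJ)/def2-SVP. The saddle point carries a C2-C7 bond order of 0.43 at the transition state and a C6-C4 bond order of 0.38. C2-C7 has covered 45% of the way to its product bond order, and C6-C4 has covered 40% of the way to its product bond order. The two forming bonds have made 42% of their change in bond order on average. As to the look of the whole structure, the blind forecast that the transition state would be central holds: the transition state is central.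

The new bonds are only part of the change. In the drawn product C1-C5 rises to a double bond. There C2-C1, C5-C6 and C7-C4 each drops to a single bond. Inside the ring of partner A the saddle point has a C1-C5 bond order of 1.50 at the transition state, a C2-C1 bond order of 1.32 and a C5-C6 bond order of 1.35. On partner B the matching entry is a C7-C4 bond order of 1.40.

What does it cost to bend the two partners into this shape? The level is ωB97M-V/def2-TZVP//B3LYP-D3(BJ)/def2-SVP in the gas phase, the energies are given in free energy (low modes after Grimme, 1 M) and a barrier is counted from the separated molecules, unless something else is named. The electronic distortion energy of partner B at B3LYP-D3(BJ)/def2-SVP in the gas phase, 15.7 kcal/mol, is smaller than that of partner A, 24.7 kcal/mol. Against that cost stands an electronic interaction energy of -21.6 kcal/mol between the two distorted partners at the transition state at B3LYP-D3(BJ)/def2-SVP in the gas phase.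

Which orbital pair is the closer one? The gap from the HOMO of partner B to the LUMO of partner A at B3LYP-D3(BJ)/def2-SVP, 3.9 eV, is smaller than the gap from the HOMO of partner A to the LUMO of partner B at B3LYP-D3(BJ)/def2-SVP, 7.1 eV. Where does charge go on the way up? Partner B has given up 0.07 e of charge at the transition state, and partner A has taken up 0.07 e of charge at the transition state.

A sceptic also wants the two ends of the path compared. Between them lies a reaction energy of -9.1 kcal/mol at ωB97M-V/def2-TZVP//B3LYP-D3(BJ)/def2-SVP in the gas phase, in free energy (low modes after Grimme, 1 M), between the separate, relaxed molecules of the two sides.

How many barriers stand between those ends? The path has a single stage. How high is the one barrier, then? Two figures have to be kept apart here. The first is a barrier of 18.7 kcal/mol at B3LYP-D3(BJ)/def2-SVP in the gas phase, in electronic energy, above the separated molecules. The free energy is the figure at issue, and the calculation delivers a barrier of 38.0 kcal/mol at ωB97M-V/def2-TZVP//B3LYP-D3(BJ)/def2-SVP in the gas phase, in free energy (low modes after Grimme, 1 M), above the separated molecules. The blind forecast of 28.0 kcal/mol for the barrier in free energy (low modes after Grimme, 1 M) above the separated molecules at ωB97M-V/def2-TZVP//B3LYP-D3(BJ)/def2-SVP in the gas phase was 10.0 kcal/mol too low.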